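`CC(=O)OCc1cccc(-[n:4]2[n:7][c:6](C)[o:8][c:9]2=O)c1`

What has to be made and broken at C6-O8 and N4-C9 in `CC(=O)OCc1cccc(-[n:4]2[n:7][c:6](C)[o:8][c:9]2=O)c1>>CC(=O)OCc1cccc([N-:4][N+:7]#[C:6]C)c1.O=[C:9]=[O:8]`?

The step drawn here, read from left to right, is a loss of carbon dioxide from a 1,3,4-oxadiazol-2(3H)-one to a nitrile imine.

Which atoms make up the ring that opens? The reactant holds a five-membered ring beside its benzene ring. Going round it, N4 is bonded to N7, N7 to C6, C6 to O8, O8 to C9, and C9 back to N4.

What stands at these atoms? N4 carries the benzene ring. C6 carries a methyl group. C9 carries a carbonyl oxygen outside the ring, an atom without a label. On the benzene ring, meta to N4, stands a methylene group bearing an acetate ester. This side chain is drawn alike on both sides of the reaction.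

Which bonds are lost? C6-O8 breaks and N4-C9 breaks. Both belong to the five-membered ring, and they cut it into two fragments: one holds O8 and C9, the other holds N4, N7 and C6. No new bond forms between atoms that were unbonded in the reactant.

What is new in the products? C9-O8 rises to a double bond, and C9 now bears two doubly bonded oxygen atoms as carbon dioxide. The other fragment is an open chain: C6-N7 is drawn as a triple bond, N7 bears a positive formal charge, and N4 bears a negative formal charge.

On geometries from B3LYP-D3(BJ)/def2-SVP throughout: electronic energies in the gas phase, with barriers from the reactant at its lowest located minimum.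

Between B3LYP/def2-SVP and B3LYP-D3(BJ)/def2-SVP this step's barrier moves by -0.1 kcal/mol: from 53.4 kcal/mol to 53.3 kcal/mol. Its class, 54 steps computed alike, has a median of +0.1 kcal/mol for that change, with eight of ten from -0.1 kcal/mol to +0.2 kcal/mol: this step lies at the lower edge of that span. The class's median move, +0.1 kcal/mol, is small: what counts on a next step of this class computed alike is the allowance: the barrier at B3LYP/def2-SVP with the median added came within 0.2 kcal/mol of the barrier at B3LYP-D3(BJ)/def2-SVP in eight of ten or more of these steps. For this step the sum is 53.5 kcal/mol and the barrier at B3LYP-D3(BJ)/def2-SVP 53.3 kcal/mol: 0.2 kcal/mol apart, within the allowance; without the median added the miss is 0.1 kcal/mol; this step is itself among the 54 steps counted.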